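Which bonds are made and broken in `C[C:9]1=[C:6](F)[CH2:5][N:2]=[N:3][CH2:4]1>>C[C:9]([C:6](F)=[CH2:5])=[CH2:4].[N:2]#[N:3]`? The step drawn here, read from left to right, is a retro-Diels-Alder loss of dinitrogen from a 3,6-dihydropyridazine to a diene. The bonds C5-N2 and C4-N3 break, and no new bond joins two atoms that are unbonded in the reactant. C5-C6 rises to a double bond, C9-C4 rises to a double bond, and C6-C9 drops to a single bond. N3-N2 is drawn double in the reactant and triple in the product `[N:2]#[N:3]`, dinitrogen. The reactant `C[C:9]1=[C:6](F)[CH2:5][N:2]=[N:3][CH2:4]1` is a six-membered ring of C9, C6, C5, N2, N3 and C4. C4 and C5 are methylene carbons, each bound to one ring nitrogen. C6 carries the fluorine and C9 the methyl group. The diene `[CH2:4]=[C:9](C)[C:6](=[CH2:5])F` has C4 and C5 as its two methylene ends. The structures are the gas-phase ones throughout, and a solvent model is laid on them in single-point calculations; barriers are heights above the reactant at its lowest located minimum; all barriers rest on electronic energies from B3LYP-D3(BJ)/def2-SVP. This step has a barrier of 10.7 kcal/mol in the gas phase and one of 11.7 kcal/mol in a conductor-like polarizable continuum model of toluene; that makes a shift of +1.0 kcal/mol. Taking the 345 counted steps of the class together, the shift of the barrier has +1.0 kcal/mol as its median and +0.5 kcal/mol to +1.2 kcal/mol as the span of eight in ten; this step belongs to those counted and lies within that span. When a further step of the class is taken up, add 1.0 kcal/mol to its barrier in the gas phase to estimate the one in the conductor-like model of toluene, in most cases within 0.5 kcal/mol, the span's greatest distance from the median; that margin is on the change of medium alone. Put to this step, the rule gives 10.7 kcal/mol plus 1.0 kcal/mol, or 11.7 kcal/mol: to the tenth the barrier computed in the conductor-like model of toluene; had nothing been added, 1.0 kcal/mol would lie between the two.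

How often such an estimate holds was counted on some computed cases of the class; for further cases it may hold less often.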